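Question: for the step `[H]/N=[C:3]1\OC[C@@H:7]1[NH2:8]>>[H]/N=[C:3]1\OC[CH-:7][NH2+:8]1`, how high is the barrier, how long are the two changing bonds at the saddle point, and where along the path does that saddle point lie?

The forecaster thought first of a shift of C3 from carbon to nitrogen that would enlarge the ring. The drawn structures show that much. In `[H]/N=[C:3]1\OC[C@@H:7]1[NH2:8]` C3 belongs to a ring of four atoms, carries the exocyclic imino nitrogen and the ring oxygen, and is bonded to C7, which bears the amino nitrogen N8. In `[H]/N=[C:3]1/[NH2+:8][CH-:7]CO1` the ring has five atoms, N8 carries a formal positive charge and C7 a formal negative one. N8-C3 forms and C7-C3 breaks, and the three reacting atoms make a ring of three at the transition state.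

The forecaster reasoned that the lone pair on N8 would attack C3 while C3 lets go of C7. It expected the product to be very costly in energy, since C7 would be left as a carbanion with no group to spread its charge. The forecaster concluded that the transition state should therefore lie toward the product side. It expected the barrier to be the cost of the reaction plus a further charge for holding C3 between two partners. For the geometry, the forecaster pictured a new bond to nitrogen that would be close to complete. The old carbon-carbon bond should, in the forecaster's view, be strongly stretched but still present, since the carbanion would develop only as that bond is lost.

Now the calculation, geometry first. The calculation gives C7-C3 at 1.52 Å at the reactant end of the path. It also gives N8-C3 at 1.49 Å at the product end of the path. The saddle point shows lengths of 1.60 Å for N8-C3 and 1.73 Å for C7-C3 at the transition state. For the electronic side, the charges are IAO charges and the bond orders are of Wiberg's kind, in the IAO basis, at B3LYP-D3(BJ)/def2-SVP. The calculation gives an N8-C3 bond order of 0.65 at the transition state and a C7-C3 bond order of 0.57. In terms of progress, N8-C3 has covered 74% of the way to its product bond order, while C7-C3 has covered 41% of the way to its product bond order. Over both bonds, the two forming and breaking bonds have made 57% of their change in bond order on average. The charge on the carbon that is left alone is the next thing to ask about: the calculation finds C7 with a charge of -0.04 e at the reactant end of the path and then C7 with a charge of -0.24 e at the transition state. As for the course of the path, the path has a single stage.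

For the energies, energies are given in electronic energy at ωB97M-V/def2-TZVP//B3LYP-D3(BJ)/def2-SVP in the gas phase, unless something else is named, and a barrier is counted from the minimum at the reactant end of the path. The calculation gives a reaction energy of 48.5 kcal/mol in electronic energy between the minima at the two ends of the path at ωB97M-V/def2-TZVP//B3LYP-D3(BJ)/def2-SVP in the gas phase. The climb comes out as a 65.8 kcal/mol barrier in electronic energy above the minimum at the reactant end of the path at ωB97M-V/def2-TZVP//B3LYP-D3(BJ)/def2-SVP in the gas phase.

The guesses one by one. On the height: the blind forecast of 55.0 kcal/mol for the barrier in electronic energy above the minimum at the reactant end of the path at ωB97M-V/def2-TZVP//B3LYP-D3(BJ)/def2-SVP in the gas phase came out 10.8 kcal/mol too low. On the forming bond: the blind forecast of 1.60 Å for N8-C3 at the transition state came out exactly right, which counts as a hit. On the breaking bond: the forecast of 2.05 Å for C7-C3 came out 0.32 Å too long. On the place of the saddle point: the blind forecast that the transition state would be late does not hold: the saddle point is central.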